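Study notes, one ring closure. What the forecaster could see: the drawn structures and the bonds that change. What it could not see: any number from the calculation. The reaction as drawn: `C([N:6](CCC[CH2:7][Br:9])[C@@H](C)[C@@H](O)COc1ccccc1/C=N/n1cnnc1)(C)C>>CC(C)[N+:6]1(CCC[CH2:7]1)[C@@H](C)[C@@H](O)COc1ccccc1/C=N/n1cnnc1.[Br-:9]`. The change drawn is a displacement of bromide by an amine of the same chain, which closes a ring. N6 carries an isopropyl group, a branched carbon and a chain that ends in C7, which bears Br9. The product holds a five-membered ring with a formal positive charge on its nitrogen, and bromide stands apart as an anion. Note for later: Wiberg bond orders stem from GFN2-xTB.

The forecaster reasoned that N6 would attack C7 from the back and expel bromide. It reasoned that charge separation from a neutral molecule in the gas phase would push the barrier up. The forecaster expected the amine to be electron-rich. Bromide should be a good leaving group, and C7 should be open to attack. The forecaster judged that closing this ring would cost little. The isopropyl group and the branched carbon should make the new quaternary centre harder to build. The hydroxyl group might offer the departing bromide a weak contact, and the triazole and imine portion might give some electrostatic help. Either effect should trim the barrier. The forecaster expected C7-Br9 to be strongly stretched at the transition state and N6-C7 to be fairly advanced but short of its final length.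

Now the calculation. Behind the structures and energies stands a neural network potential named OrbMol v2. Numbers mean gas-phase electronic energy, counted from the path's first minimum. The climb comes out as a barrier of 24.0 kcal/mol. The blind guess of 24.0 kcal/mol for the barrier came out right to the printed digit. Next comes a reaction energy of 0.8 kcal/mol, from start to end of the path, with the products still together as an ion pair. The path started from a single initial conformer.

Then the geometry. For the carbon-bromine bond, the calculation returns C7-Br9 of length 1.95 Å at the start of the path. Next to it stands C7-Br9 measuring 2.50 Å in the transition structure. The guess of 2.55 Å for C7-Br9 turned out 0.05 Å too long. The bond to bromine also shows C7-Br9 with a bond order of 0.56.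

For the new bond, the optimised structures have N6-C7 measuring 1.54 Å at the end of the path. Beside it stand N6-C7 with a bond order of 0.29 at the transition state and N6-C7 measuring 2.13 Å in the transition structure. The guess of 2.05 Å for N6-C7 lay 0.08 Å too short. The potential imitates ωB97M-V/def2-TZVPD. The uphill reaction energy belongs to the gas phase. A polar solvent stabilises the ammonium and bromide ions, and there such a ring closure runs downhill.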